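Question: for the step drawn below, how high is the barrier, and how far does that number differ from level to level on one set of geometries?

The step reads `CS[C:5](=[S:1])[O:8][c:6]1ccccc1-c1ccco1>>CS[C:5]([S:1][c:6]1ccccc1-c1ccco1)=[O:8]`. On the left, C5 carries three groups: a methylthio group, a double bond to S1 and a single bond to O8. O8 links C5 to C6, a carbon of a six-membered benzene ring, and the ring carbon next to C6 carries a five-membered furan ring. On the right, the aryl group stands on S1 and the methylthio group is still on C5. Reading across the arrow, C6-S1 forms and C6-O8 breaks. In the drawing, C5-S1 drops to a single bond and O8-C5 rises to a double bond.

The step drawn here, read from left to right, is a 1,3 shift of an aryl group from oxygen to sulfur in O-aryl thiono compounds.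

The saddle point and the minima on both sides were optimised at B3LYP-D3(BJ)/def2-SVP in the gas phase, and every other level in this answer is a single point on those geometries. How high does the saddle point stand above the reactant? What does each single point do to that number? And what energy separates the two sides of the arrow?

Unless the sentence names something else, read every energy as electronic energy at B3LYP-D3(BJ)/def2-SVP in the gas phase and every barrier as measured from the reactant at its lowest located minimum.

Taking the single points one functional after another, with B3LYP-D3(BJ)/def2-SVP as the reference, B3LYP/6-31G(d)//B3LYP-D3(BJ)/def2-SVP gives a barrier, counted from the reactant at its lowest located minimum, that is 1.3 kcal/mol lower, in electronic energy in the gas phase. Second in the row, with B3LYP-D3(BJ)/def2-SVP as the reference, M06-2X/6-311+G(d,p)//B3LYP-D3(BJ)/def2-SVP gives a barrier, counted from the reactant at its lowest located minimum, that is 2.5 kcal/mol higher, in electronic energy in the gas phase. Third in the row, with B3LYP-D3(BJ)/def2-SVP as the reference, ωB97M-V/def2-TZVP//B3LYP-D3(BJ)/def2-SVP moves the barrier, counted from the reactant at its lowest located minimum, by no more than 0.6 kcal/mol, in electronic energy in the gas phase: the two values count as about the same. Last in the row, with B3LYP-D3(BJ)/def2-SVP as the reference, ωB97X-D/def2-SVP//B3LYP-D3(BJ)/def2-SVP gives a barrier, counted from the reactant at its lowest located minimum, that is 3.4 kcal/mol higher, in electronic energy in the gas phase.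

Now the barriers themselves, in the same order and opening with the geometry's own level. On the geometries optimised at B3LYP-D3(BJ)/def2-SVP, the saddle point's and those of the minima on both sides, the barrier in electronic energy above the reactant at its lowest located minimum in the gas phase comes to 42.0 kcal/mol at B3LYP-D3(BJ)/def2-SVP, 40.7 kcal/mol at B3LYP/6-31G(d), 44.5 kcal/mol at M06-2X/6-311+G(d,p), 42.6 kcal/mol at ωB97M-V/def2-TZVP and 45.4 kcal/mol at ωB97X-D/def2-SVP.

The energy between the two sides of the arrow remains, again in that order. The geometry's own level assigns the step a reaction energy that comes to -11.2 kcal/mol between the reactant and the product, each at its lowest located minimum, in electronic energy at B3LYP-D3(BJ)/def2-SVP in the gas phase. The first single point assigns it a reaction energy that comes to -10.5 kcal/mol between the reactant and the product, each at its lowest located minimum, in electronic energy at B3LYP/6-31G(d)//B3LYP-D3(BJ)/def2-SVP in the gas phase. The second assigns it a reaction energy that comes to -11.5 kcal/mol between the reactant and the product, each at its lowest located minimum, in electronic energy at M06-2X/6-311+G(d,p)//B3LYP-D3(BJ)/def2-SVP in the gas phase. The third assigns it a reaction energy that comes to -12.7 kcal/mol between the reactant and the product, each at its lowest located minimum, in electronic energy at ωB97M-V/def2-TZVP//B3LYP-D3(BJ)/def2-SVP in the gas phase. The fourth assigns it a reaction energy that comes to -11.3 kcal/mol between the reactant and the product, each at its lowest located minimum, in electronic energy at ωB97X-D/def2-SVP//B3LYP-D3(BJ)/def2-SVP in the gas phase.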